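`CC[N:9]=[N+:4]=[N-:2].C/[CH:6]=[CH:5]/C>>CC[N:9]1[N:4]=[N:2][C@@H:5](C)[C@@H:6]1C`

`CC[N:9]=[N+:4]=[N-:2].CS(=O)(=O)/[CH:5]=[CH:6]/C>>CC[N:9]1[N:4]=[N:2][C@H:5](S(C)(=O)=O)[C@H:6]1C`

As drawn, from left to right, either reaction is a 1,3-dipolar cycloaddition of an azide to an alkene.

One group is swapped between the two drawings: C5 of the alkene carries a methyl group in the methyl member and a methylsulfonyl group in the methylsulfonyl member, attached through its sulfur, which also holds two oxygens and a methyl. Everything else on the page is shared. The azide in both is ethyl azide: the ethyl group sits on N9, N4 is the middle nitrogen with a formal plus charge, and N2 is the end nitrogen with a formal minus charge. The alkene is a trans one, with C5 double-bonded to C6, and C6 carries a methyl group in both members. Two bonds form: N9-C6 and N2-C5. No bond breaks outright. C6-C5 drops to a single bond, and N9-N4 drops to a single bond. The swapped group stands directly on C5, an atom that gains a bond. Each product is a neutral triazoline, a five-membered ring of N9, N4, N2, C5 and C6, with a double bond between N4 and N2, the ethyl group on N9, a methyl group on C6 and the swapped group on C5.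

All barriers here are electronic energies from one level, B3LYP-D3(BJ)/def2-SVP; either member's barrier starts from the separated molecules; the energies in both media rest on the geometries optimised in the gas phase; two barriers that lie 1.0 kcal/mol or less apart count as too close to call.

The barriers in the gas phase are 14.7 kcal/mol for the methyl member and 7.8 kcal/mol for the methylsulfonyl member: the methylsulfonyl member has the lower barrier, by 6.9 kcal/mol.

In a conductor-like polarizable continuum model of acetonitrile, the methyl member has a barrier of 15.9 kcal/mol and the methylsulfonyl member one of 11.1 kcal/mol; the methylsulfonyl member's is the lower by 4.8 kcal/mol.

The barriers move by +1.2 kcal/mol for the methyl member and by +3.3 kcal/mol for the methylsulfonyl member between the gas phase and the conductor-like model of acetonitrile; taken as the methylsulfonyl member's barrier less the methyl member's, the gap is -6.9 kcal/mol in the gas phase and -4.8 kcal/mol in the conductor-like model of acetonitrile, a move of 2.1 kcal/mol.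

Among 490 counted pairs that 505 reactions of the class form, the median size of a barrier's move is 1.4 kcal/mol, that of a gap's move 0.5 kcal/mol; 1.1 kcal/mol or less is the move of eight gaps in ten; counted over the 278 pairs whose gap is called in the gas phase: the same order in the conductor-like model of acetonitrile in 228, the other order in none, too close to call in 50; this pair is among those counted.

For a further pair of this class, the gap in the conductor-like model of acetonitrile is estimated as the gap in the gas phase, plus or minus 1.1 kcal/mol in eight cases of ten; the barriers themselves move at least twice as far: 1.4 kcal/mol in the median against 0.5 kcal/mol; how true the continuum model is lies outside these numbers.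

This pair's own move of the gap, 2.1 kcal/mol, lies beyond the 1.1 kcal/mol that covers eight cases of ten; the pair's order holds: the methylsulfonyl member has the lower barrier in the gas phase and in the conductor-like model of acetonitrile.

How often such an estimate holds was counted on some computed cases of the class; for further cases it may hold less often.

On the same geometries the more reliable ωB97M-V/def2-TZVP gives gas-phase barriers of 20.6 kcal/mol for the methyl member and 15.3 kcal/mol for the methylsulfonyl member.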